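Note to self: read this one off the drawing before touching any numbers. The reactant is `C[Si](C)(C)[C@H:3]1[C:1](=O)[CH:6]=[C:5]1c1ccoc1`, a cyclobutenone. C3 is the saturated ring carbon: it bears a trimethylsilyl group and one hydrogen, and it is a stereocentre. C3 is bonded to the carbonyl carbon C1 on one side and to C5 on the other. C5 is an alkene carbon and carries a furan ring, attached through a furan carbon that is not adjacent to the furan oxygen. C6 is the other alkene carbon, with one hydrogen, and it links C5 back to C1. The ring has four atoms, and it holds one carbonyl group and one carbon-carbon double bond.

The whole reaction as drawn is `C[Si](C)(C)[C@H:3]1[C:1](=O)[CH:6]=[C:5]1c1ccoc1>>C[Si](C)(C)/[CH:3]=[C:5](/c1ccoc1)[CH:6]=[C:1]=O`. Across the arrow the ring is gone, and the product `C[Si](C)(C)/[CH:3]=[C:5](\[CH:6]=[C:1]=O)c1ccoc1` is an open-chain ketene. C1 now carries double bonds to both its oxygen and C6.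

Now bond by bond. C1-C3 breaks, and it is the one bond lost outright. C1-C6 rises to a double bond. C5-C3 rises to a double bond. C6-C5 drops to a single bond. The substituents keep their places: the silyl group stays on C3, the furan ring stays on C5, and the oxygen stays on C1. C3 is now an alkene carbon, so the stereocentre is gone. The product as drawn has the silyl group on the same side of C5-C3 as C6, with the furan ring on the opposite side.

How high is the saddle point of this ring opening? Energies are electronic, at B3LYP-D3(BJ)/def2-SVP; the barrier is counted from the minimum at the reactant end of the path; each number in a solvent rests on single points at the gas-phase geometries and is set against the gas phase; 0.5 kcal/mol or less counts as about the same. For the opening of C1-C3, the calculation finds a barrier of 22.3 kcal/mol in the gas phase. Acetonitrile raises the barrier by 2.0 kcal/mol in the conductor-like model and raises it by 2.2 kcal/mol in SMD. Toluene raises the barrier by 1.1 kcal/mol in the conductor-like model and raises it by 1.3 kcal/mol in SMD. Acetonitrile leaves the barrier 0.9 kcal/mol above where toluene leaves it, both in the conductor-like model. The charges are IAO charges. The labelled atoms are the carbonyl carbon C1, the silyl-bearing C3, the furan-bearing C5 and the alkene carbon C6; at them C1-C3 breaks, C1-C6 rises to a double bond, C5-C3 rises to a double bond, and C6-C5 drops to a single bond. The labelled atoms bear 0.20 e more charge, whatever its sign, at the transition state than at the reactant end of the path. In every 100 steps computed alike whose labelled atoms bear over 0.10 e more charge, signs aside, at the transition state, acetonitrile in the conductor-like model lowers the barrier in 62, raises it in 17 and leaves it about the same in 21: this step belongs to the 17 with the higher barrier; in SMD acetonitrile raises this step's barrier.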